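In `CCC[C:1]([CH:8]=[CH2:7])=[N+:6]=[N-:5]>>CCC[C:1]1=[CH:8][CH2:7][N:5]=[N:6]1`, the bond to be made is C7-N5, and no bond between two atoms has to be broken. As drawn, from left to right, this step is a 1,5-electrocyclisation of a vinyldiazo compound to a 3H-pyrazole. On the left stands an acyclic molecule in which C1 bears a propyl chain, a vinyl group through C8 and a diazo group through N6. N6 carries the formal positive charge and the terminal N5 the formal negative charge. C7 is the methylene end of the vinyl group, and C8 bears one hydrogen. On the right stands a neutral molecule with no formal charges. It contains a five-membered ring of three carbons and two nitrogens. The new bond joins the terminal nitrogen N5 to C7, which lies in the ring between C8 and N5. C7-C8 drops to a single bond, and C8-C1 rises to a double bond. In the ring as drawn, N5 is doubly bound to N6, and N6 is singly bound to C1. One set of geometries, optimised at B3LYP-D3(BJ)/def2-SVP, serves both levels; electronic energies in the gas phase are used throughout; reaction energies are differences between the reactant and the product, each at its lowest located minimum. The reaction energy of this step is -7.8 kcal/mol at B3LYP/def2-SVP, -8.1 kcal/mol at B3LYP-D3(BJ)/def2-SVP; the shift is -0.3 kcal/mol. Over 97 counted steps of this class, the median shift is +0.4 kcal/mol and eight of ten fall between 0.0 kcal/mol and +0.7 kcal/mol; this step, one of those counted, lies under that span. With a further step of this class in hand, the class's rule gives its reaction energy at B3LYP-D3(BJ)/def2-SVP as the one at B3LYP/def2-SVP plus 0.4 kcal/mol, allowing 0.4 kcal/mol, that span's farthest reach from its median; it is the shift's spread that the margin measures: how near either level comes to the true value is another matter. Applied to this step, the rule turns -7.8 kcal/mol into -7.4 kcal/mol (plus 0.4 kcal/mol), against -8.1 kcal/mol at B3LYP-D3(BJ)/def2-SVP, 0.7 kcal/mol away, outside the margin. B3LYP-D3(BJ)/def2-SVP puts this step's reaction energy too high: on the same geometries ωB97M-V/def2-TZVP gives -16.1 kcal/mol.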